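The ring in which the bonds change is the place to begin, and to know its members one has to read the drawing: `C1C[C:9]([CH:3]=[CH2:6])=[CH:1]C1.COC[CH:8]=[S:4]>>COC[C@@H:8]1[C@H:1]2CCC[C:9]2=[CH:3][CH2:6][S:4]1`. At the saddle point the reacting atoms form a ring of six, C1, C9, C3, C6, S4 and C8, and the transition state is exo, with methoxymethyl as the reference group. The methoxymethyl group stands on C8, and C1 and C9 belong to the five-membered ring of `C=CC1=CCCC1`.

The step drawn here, read from left to right, is a hetero-Diels-Alder reaction of a diene with a thiocarbonyl compound.

What exactly has to change? C1-C8 forms and C6-S4 forms. C8-S4 drops to a single bond. C1-C9 drops to a single bond, C3-C6 drops to a single bond, and C9-C3 rises to a double bond. The drawing tells that much and stops there; it carries no energy.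

Before any energy is trusted, where do the structures come from? The saddle point and the minima on both sides were optimised at B3LYP-D3(BJ)/def2-SVP, and every other level named below is a single point on those structures. Several questions stay open. How high is the barrier at the level of the geometry? Does the answer depend on the starting point of the count? What do the other levels give, and how far does each stand from the first?

Here the level is B3LYP-D3(BJ)/def2-SVP in the gas phase, energies are told in electronic energy and a barrier is measured from the separated molecules, save where something else is named. How high is the step, then? The calculation gives a barrier that comes to 1.3 kcal/mol in electronic energy above the separated molecules at B3LYP-D3(BJ)/def2-SVP in the gas phase. And with a second starting point, the complex of the two partners? There the step carries a barrier that comes to 5.9 kcal/mol in electronic energy above the complex of the two partners at B3LYP-D3(BJ)/def2-SVP in the gas phase. Counted from the complex of the two partners the barrier in electronic energy at B3LYP-D3(BJ)/def2-SVP in the gas phase is 4.6 kcal/mol higher than counted from the separated molecules. The depth of the complex is no sharp number here: in a double-zeta basis close partners borrow each other's basis functions, and that lowers both the complex and the transition state by a few kcal/mol against the separated molecules.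

A careful reader now asks about the other levels, one at a time. What does B3LYP/6-31G(d) make of this saddle point? It brings a barrier that comes to 11.8 kcal/mol in electronic energy above the separated molecules at B3LYP/6-31G(d)//B3LYP-D3(BJ)/def2-SVP in the gas phase. And PBE0-D3(BJ)/def2-SVP? Here the step has a barrier that comes to 0.2 kcal/mol in electronic energy above the separated molecules at PBE0-D3(BJ)/def2-SVP//B3LYP-D3(BJ)/def2-SVP in the gas phase. Counted from the complex, the step carries a barrier that comes to 3.9 kcal/mol in electronic energy above the complex of the two partners at PBE0-D3(BJ)/def2-SVP//B3LYP-D3(BJ)/def2-SVP in the gas phase.

What separates the two ends of the step, the reactants and the product `COC[C@H]1SCC=C2CCC[C@@H]21`? The calculation begins with a reaction energy of -42.3 kcal/mol in electronic energy between the separate, relaxed molecules of the two sides at B3LYP-D3(BJ)/def2-SVP in the gas phase. Next comes a reaction energy of -32.5 kcal/mol in electronic energy between the separate, relaxed molecules of the two sides at B3LYP/6-31G(d)//B3LYP-D3(BJ)/def2-SVP in the gas phase. The last value is a reaction energy of -51.4 kcal/mol in electronic energy between the separate, relaxed molecules of the two sides at PBE0-D3(BJ)/def2-SVP//B3LYP-D3(BJ)/def2-SVP in the gas phase.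

One question remains: how large is each shift of the barrier against the level of the geometry? In the order used above, going from B3LYP-D3(BJ)/def2-SVP to B3LYP/6-31G(d)//B3LYP-D3(BJ)/def2-SVP, in electronic energy in the gas phase, raises the barrier, counted from the separated molecules, by 10.5 kcal/mol. For the remaining level, going from B3LYP-D3(BJ)/def2-SVP to PBE0-D3(BJ)/def2-SVP//B3LYP-D3(BJ)/def2-SVP, in electronic energy in the gas phase, lowers the barrier, counted from the separated molecules, by 1.1 kcal/mol.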